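`O=[N+]([O-])c1cccc(/[CH:9]=[CH:8]\[CH2:1][SiH3:5])c1`

Notes to self, one reaction, read off the drawing. C1 is a methylene carbon carrying the silyl group: Si5 has three hydrogens and is otherwise bonded to C1 alone. C1 is joined to C8, a carbon with one hydrogen, and C8 is doubly bonded to C9, which also has one hydrogen and carries a benzene ring. That ring has a nitro group meta to the ring carbon attached to C9. As drawn, the ring on C9 and the carbon C1 on C8 stand on the same side of the double bond. So the reactant is `O=[N+]([O-])c1cccc(/C=C\C[SiH3])c1`, or with its labels, `O=[N+]([O-])c1cccc(/[CH:9]=[CH:8]\[CH2:1][SiH3:5])c1`. It has no stereocentre.

The whole change: `O=[N+]([O-])c1cccc(/[CH:9]=[CH:8]\[CH2:1][SiH3:5])c1>>O=[N+]([O-])c1cccc([C@@H:9]([CH:8]=[CH2:1])[SiH3:5])c1`. The silyl group moves from one end of the three-carbon chain to the other. Si5-C9 forms, joining silicon to the carbon that carries the ring. In the same step Si5-C1 breaks, C1-C8 rises to a double bond, and C8-C9 drops to a single bond. The three hydrogens stay on silicon, and the ring and its nitro group take no part in the bond changes.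

The product, `[CH2:1]=[CH:8][C@@H:9]([SiH3:5])c1cccc([N+](=O)[O-])c1`, is an isomer of the reactant. C9 now carries four different groups: its hydrogen, the silyl group, the nitro-substituted ring and a vinyl group made of C8 and C1. That makes C9 a stereocentre, drawn with one configuration. C1 ends up as the methylene end of the new alkene, with its two hydrogens and no silicon. C8 keeps its one hydrogen and links C9 to C1. The nitro group is still meta to the ring carbon attached to C9.

This reaction's class has a card, which rests on 33 reactions of our own computing; each is, as drawn, a 1,3-silyl shift of an allylsilane, and has a path that joins its two ends; all of them start from an (E)- or (Z)-3-substituted allylsilane with three hydrogens on silicon, an (E)-3-substituted allyldimethylsilane, or an (E)-crotylsilane with two hydrogens and an aryl or tert-butyl group on silicon; the card was counted without this reaction, of which the same holds. At ωB97M-V/def2-TZVP//B3LYP-D3(BJ)/def2-SVP in the gas phase, all energies are electronic; a barrier counts from the minimum at the reactant end of the path. The card's median barrier, 47.1 kcal/mol, serves as the estimate for this reaction; eight of ten of the card's barriers lie between 45.4 kcal/mol and 49.9 kcal/mol. Tried on its own members, each left out in turn, the median of the others misses the calculated barrier by 1.8 kcal/mol on the mean; 76% of these estimates lie within two kcal/mol. This reaction's barrier from the calculation itself is 48.1 kcal/mol. This barrier lies inside the span in which eight of ten of the card's barriers lie. At 1.0 kcal/mol too low, the estimate's miss is smaller than the card's mean error of 1.8 kcal/mol. At the saddle point, for Si5-C9 eight of ten of the card's reactions have 2.29 Å to 2.40 Å; their median, the estimate, is 2.36 Å, and the calculation gives 2.40 Å, 0.04 Å from it; for Si5-C1 eight of ten of the card's reactions have 2.33 Å to 2.49 Å; their median, the estimate, is 2.37 Å, and the calculation gives 2.43 Å, 0.06 Å from it. The saddle point is central, judged by how far the bond changes have come.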